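`C[C:7]1=[C:1](C)[CH:9]([OH:8])N1`

The reacting atoms C7, C1, C9 and O8 form a ring of four atoms at the saddle point of the step `C[C:7]1=[C:1](C)[CH:9]([OH:8])N1>>C[C:7]1([OH:8])N[CH:9]=[C:1]1C`. Sorted by what happens to the bonds, this step stands with steps that start from one molecule, from two public data sets, recomputed at one level, in which likewise a carbon-oxygen bond forms, a carbon-oxygen bond breaks, a carbon-carbon single bond becomes a double bond and a carbon-carbon double bond becomes a single bond. The class takes in which changing bonds share an atom and leaves out all else in a structure; in size the members go up to 10 non-hydrogen atoms. The reactant `C[C:7]1=[C:1](C)[CH:9]([OH:8])N1` is a four-membered ring of three carbon atoms and one nitrogen atom. The nitrogen carries one hydrogen and links C7 to C9, while C1 stands between C7 and C9 on the other side of the ring. C7 and C1 are the two ends of the ring's double bond, and each of them bears a methyl group. C9 is the saturated ring carbon: it bears one hydrogen and a hydroxyl group, whose oxygen is O8. In the drawing, O8 reaches C7 through C9 and C1, two ring atoms apart from the nitrogen route. In the step, C9-O8 breaks and C7-O8 forms. C7-C1 drops to a single bond, and C9-C1 rises to a double bond. In the product `C[C:1]1=[CH:9]N[C:7]1(C)[OH:8]`, C7 is a saturated ring carbon that bears a methyl group and the hydroxyl group beside the ring nitrogen, and C9 is now a doubly bonded ring carbon with one hydrogen. Both barriers count from the minimum at the reactant end of the path, at B3LYP-D3(BJ)/def2-SVP in the gas phase, with geometries and harmonic frequencies of that level; in this class one molecule passes through the saddle point. At absolute zero the vibrations still hold energy, the zero-point energy; its change up to the saddle point corrects the electronic barrier. This step's barrier goes from 85.6 kcal/mol in electronic energy to 83.0 kcal/mol with zero-point energy: by -2.6 kcal/mol. The class is counted over 284 steps: their median correction is -2.5 kcal/mol, and four in five of them fall between -3.2 kcal/mol and -1.6 kcal/mol; the step told here lies inside that range. With 2.5 kcal/mol taken off, the electronic barrier met the barrier with zero-point energy within 0.9 kcal/mol in at least four of five counted steps; the same serves for a further step of the class. Checked on this step itself: 83.1 kcal/mol from the rule, 83.0 kcal/mol from the calculation, a distance of 0.1 kcal/mol, inside the margin.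

How often such an estimate holds was counted on some computed cases of the class; for further cases it may hold less often.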